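On the board we have `COC(=O)O[C:5]1=[CH:1][O:6][C:9]1(C)C>>COC(=O)O[C:5]([CH:1]=[O:6])=[C:9](C)C`, and the drawing asks us to break one bond, O6-C9, and to make none between atoms that were apart. On the left, C5, C1, O6 and C9 make a ring of four atoms. C5 carries the oxygen of the carbonate group, C9 carries two methyl groups, and C1 carries one hydrogen. C1 and C5 are joined by a double bond in that ring.

Now we walk through the drawing to the right-hand side. The ring is open there. C1-C5 drops to a single bond. O6-C1 rises to a double bond, which makes C1 an aldehyde carbon. C5-C9 rises to a double bond, so C5 ends up holding the aldehyde carbon, the carbonate oxygen and the carbon with the two methyl groups. As drawn, from left to right, this step is a four-electron ring opening of a 2H-oxete.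

Two questions stand open. How high is the barrier of this step? And how far does that number differ from one level of theory to another, with the structures held as they are? The saddle point and the minima on both sides are optimised at B3LYP-D3(BJ)/def2-SVP, and each other level is a single point on those geometries. The level here is B3LYP-D3(BJ)/def2-SVP in the gas phase and the kind of energy electronic energy, save where another is named; a barrier is measured from the reactant at its lowest located minimum.

We take the shifts one level at a time, counting from the geometry's own level. We begin with a level on the same basis set. On these structures, in electronic energy in the gas phase, the change from B3LYP-D3(BJ)/def2-SVP to B3LYP/def2-SVP//B3LYP-D3(BJ)/def2-SVP moves the barrier, counted from the reactant at its lowest located minimum, by 0.8 kcal/mol, which counts as about the same. Now we keep the functional of the geometry's own level and change the basis set. As computed, in electronic energy in the gas phase, the change from B3LYP-D3(BJ)/def2-SVP to B3LYP-D3(BJ)/6-31G(d)//B3LYP-D3(BJ)/def2-SVP moves the barrier, counted from the reactant at its lowest located minimum, by 0.9 kcal/mol, which counts as about the same. Then we return to the first basis set and take another functional. The calculation has it that in electronic energy in the gas phase, the change from B3LYP-D3(BJ)/def2-SVP to ωB97X-D/def2-SVP//B3LYP-D3(BJ)/def2-SVP raises the barrier, counted from the reactant at its lowest located minimum, by 5.2 kcal/mol.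

Now the barriers themselves, in the same order of levels. In the calculation, one set of structures, the saddle point and the minima on both sides as optimised at B3LYP-D3(BJ)/def2-SVP, gives a barrier in electronic energy above the reactant at its lowest located minimum in the gas phase of 23.9 kcal/mol at B3LYP-D3(BJ)/def2-SVP, 24.7 kcal/mol at B3LYP/def2-SVP, 23.0 kcal/mol at B3LYP-D3(BJ)/6-31G(d) and 29.1 kcal/mol at ωB97X-D/def2-SVP.

What about the other end of the path, the aldehyde on the right against the ring on the left? The step comes out with a reaction energy of -28.0 kcal/mol at B3LYP-D3(BJ)/def2-SVP in the gas phase, in electronic energy, between the reactant and the product, each at its lowest located minimum. Next in the order stands a reaction energy of -28.0 kcal/mol at B3LYP/def2-SVP//B3LYP-D3(BJ)/def2-SVP in the gas phase, in electronic energy, between the reactant and the product, each at its lowest located minimum. Then comes a reaction energy of -28.3 kcal/mol at B3LYP-D3(BJ)/6-31G(d)//B3LYP-D3(BJ)/def2-SVP in the gas phase, in electronic energy, between the reactant and the product, each at its lowest located minimum. The set closes with a reaction energy of -24.4 kcal/mol at ωB97X-D/def2-SVP//B3LYP-D3(BJ)/def2-SVP in the gas phase, in electronic energy, between the reactant and the product, each at its lowest located minimum.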